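How high is the barrier that separates the two molecules below from their product? The reaction as drawn is `O(c1ccc(cc1)[C@@H]1N(N=C(C)C1)/C(C)=N\OC([CH:9]=[CH2:5])=O)Cc1ccc(F)cc1.[N+:3]([O-:7])#[C:4]C1CCCCC1>>O(Cc1ccc(F)cc1)c1ccc([C@H]2CC(C)=NN2/C(C)=N\OC(=O)[C@H:9]2[O:7][N:3]=[C:4]([CH2:5]2)C2CCCCC2)cc1`. This is a cycloaddition of a nitrile oxide to a terminal alkene.

Read from the structures, the substrate offers the double bond C5-C9 next to its ester group. C5 is a methylene end bearing two hydrogens, and C9 bears one hydrogen and the carbonyl carbon. The remainder of the substrate is joined through the ester oxygen to a nitrogen and holds none of the labelled atoms. The cyclohexyl nitrile oxide offers the three atoms C4, N3 and O7, with the cyclohexyl ring on C4, a formal positive charge on N3 and a formal negative charge on O7.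

Two bonds form, C5-C4 and C9-O7. The drawing pairs the methylene end with the carbon of the nitrile oxide and C9 with its oxygen; the opposite pairing is not examined in this case. No bond is drawn as breaking. C5-C9 becomes single. C4-N3 is drawn triple in the reactant and double in the product, and N3-O7 is drawn single on both sides. The product holds a new five-membered ring of three carbons, one nitrogen and one oxygen.

Throughout, GFN2-xTB provided charges and Wiberg bond orders. How long are C5-C4 and C9-O7 at the transition state, and how much bond order has each acquired? What order do the bonds drawn in the reactants show there? Which partner gives electrons? The origin of the energies and structures is the neural network potential OrbMol v2. The potential imitates ωB97M-V/def2-TZVPD. A small network taught on similar steps at the potential's target DFT level corrected geometries and energies alike.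

The saddle point shows a C5-C4 distance of 2.11 Å and C9-O7 at 2.28 Å at the transition state. Beside these stand C5-C4 at 1.51 Å at the path's end and C9-O7 at 1.44 Å at the product end. The forming bonds carry a C5-C4 bond order of 0.30 in the transition structure and a C9-O7 bond order of 0.19. Alongside these, the computed structure has a C5-C9 bond order of 1.63, a C4-N3 bond order of 2.08 and an N3-O7 bond order of 1.39. On the question of electrons, the cyclohexyl nitrile oxide has given up electron density at the saddle point, and the substrate has taken up electron density at the transition state. These values describe a single structure.

Energies come next. For this case, counting starts at the separated molecules, in gas-phase electronic energy. This step carries a 7.1 kcal/mol barrier. And where does the step finish? The calculation finds a -47.4 kcal/mol reaction energy between the separate, relaxed molecules of both sides. The path was followed from a single initial conformer.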